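The question: for `COC(=O)[c:1]1[n:2][n:3][cH:9][n:4][n:8]1.CO[C:7]#[C:11]C>>COC(=O)[C@:1]12[N:2]=[N:3][C@H:9]([N:4]=[N:8]1)[C:7](OC)=[C:11]2C`, how high is the barrier, how long are the two forming bonds at the transition state, and where along the path does that transition state lie?

The forecaster could see the two structures, the bonds that change, the level, the medium and the question; it could see no number of the calculation. As drawn, from left to right, this step is a Diels-Alder reaction of an azine with an alkyne. Partner A is `COC(=O)[c:1]1[n:2][n:3][cH:9][n:4][n:8]1`, which bears C1, N2, N3, N4, N8 and C9, and partner B is `C[C:11]#[C:7]OC`, which bears C7 and C11.

Start with the drawing. Partner A is a six-membered ring of four nitrogens and two carbons. The ring runs C1, N2, N3, C9, N4, N8 and back to C1, so two nitrogens separate C1 from C9 on either side. C1 bears the ester group and C9 bears a hydrogen. In partner B, C7 and C11 are joined by a triple bond; C7 bears the methoxy group and C11 bears a methyl group. Two bonds form, C1-C11 and C9-C7, and these tie C1 to C9 through a two-carbon bridge. In the drawn product, C11-C7 is a double bond, N2-N3 and N8-N4 are double bonds, and C1-N2, C1-N8, N3-C9 and N4-C9 are single bonds.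

The forecaster pictured partner A as an electron-poor ring with a low-lying empty orbital, and it pictured partner B as an electron-rich alkyne with a high-lying filled orbital. It reasoned that C11 was the nucleophilic end of the alkyne. It mistook C1 for the more electrophilic ring carbon because of the ester group, though such an acceptor makes the far carbon, C9, the more electrophilic one. On that mistaken premise, C1-C11 should be the more advanced bond at the transition state, and C9-C7 should stay noticeably longer. The forecaster expected a small orbital gap, and it reasoned that the cost of bending the alkyne would add to the barrier. The forecaster concluded that the transition state should be early, since both forming bonds should still be long. It also expected a strongly exothermic step to point the same way.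

Now the calculation. The path runs in one stage. At the ester-bearing carbon, the optimised structure of the transition state has C1-C11 measuring 2.22 Å at the transition state. The forecast of 2.20 Å for C1-C11 turned out 0.02 Å too short, which counts as a hit. At C9, the same structure has C9-C7 measuring 2.19 Å. The forecast of 2.55 Å for C9-C7 turned out 0.36 Å too long. The path ends with C1-C11 measuring 1.50 Å at the product end of the path and C9-C7 measuring 1.50 Å.

How far has each bond travelled by the transition state? The bond orders are of Wiberg's kind, in the IAO basis and the charges are IAO charges, at B3LYP-D3(BJ)/def2-SVP. The bond order of C1-C11 at the transition state, 0.32, and that of C9-C7, 0.29, are about the same. Counted toward the product, C1-C11 has covered 32% of the way to its product bond order at the transition state, and C9-C7 has covered 29% of the way to its product bond order. On average the two forming bonds stand at 30% of their change in bond order, and at the transition state, C1-C11 and C9-C7 are about equally far along. The ring has N2-N3 with a bond order of 1.60 at the transition state and N8-N4 with a bond order of 1.59. The alkyne unit has C11-C7 with a bond order of 2.30. Where on the path does that place the transition state? The blind forecast that the transition state would be early holds: the transition state is early. On the side of the charges, partner A has taken up 0.17 e of charge at the transition state, and partner B has given up 0.17 e of charge at the transition state.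

The energies remain. The level is B3LYP-D3(BJ)/def2-TZVP//B3LYP-D3(BJ)/def2-SVP in the gas phase, the energies are given in electronic energy and a barrier is counted from the separated molecules, unless something else is named. For the whole step, the calculation gives a reaction energy of -41.7 kcal/mol in electronic energy between the separate, relaxed molecules of the two sides at B3LYP-D3(BJ)/def2-TZVP//B3LYP-D3(BJ)/def2-SVP in the gas phase. Two continuum media come next. At B3LYP-D3(BJ)/def2-SVP, in electronic energy, the SMD (solvation model based on density) continuum model of acetonitrile in place of the gas phase raises the barrier, counted from the separated molecules, by 3.4 kcal/mol. At B3LYP-D3(BJ)/def2-SVP, in electronic energy, the SMD (solvation model based on density) continuum model of toluene in place of the gas phase raises the barrier, counted from the separated molecules, by 3.7 kcal/mol. Last comes the comparison of methods on one set of structures. On the geometries optimised at B3LYP-D3(BJ)/def2-SVP, the saddle point's and those of the minima on both sides, the barrier in electronic energy above the separated molecules in the gas phase comes to 10.3 kcal/mol at B3LYP-D3(BJ)/def2-SVP, 19.9 kcal/mol at B3LYP/6-31G(d), 9.0 kcal/mol at B3LYP-D3(BJ)/6-31G(d), 12.1 kcal/mol at M06-2X/6-31G(d) and 13.9 kcal/mol at B3LYP-D3(BJ)/def2-TZVP. The blind forecast of 16.0 kcal/mol for the barrier in electronic energy above the separated molecules at B3LYP-D3(BJ)/def2-TZVP//B3LYP-D3(BJ)/def2-SVP in the gas phase turned out 2.1 kcal/mol too high.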